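`COC(=O)[C:5](C)=[N+:9]=[N-:4].Cl[C:8]#[CH:7]`

Start with the ring of atoms in which the bonds change: C5, N9, N4, C7 and C8, five atoms that meet at the saddle point. Three of them come from `COC(=O)[C:5](C)=[N+:9]=[N-:4]`, where C5 carries a methyl group and the methyl ester group and N4 is the terminal nitrogen with the formal negative charge. The other two come from `Cl[C:8]#[CH:7]`, in which C8 bears the chlorine and C7 bears the hydrogen.

What has to happen to reach `COC(=O)[C@:5]1(C)[N:9]=[N:4][CH:7]=[C:8]1Cl`? Two new bonds form, C5-C8 and N4-C7. Read the product with me. The chlorine-bearing carbon is joined to the carbon that holds the methyl and ester groups, and the carbon with the hydrogen is joined to the terminal nitrogen. Within the alkyne, C8-C7 drops to a double bond. The bond C5-N9 drops to a single bond. The calculation describes the ester carbonyl group at the saddle point as s-trans to the reacting C5-N9 double bond.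

How high is the climb to that saddle point? You need a convention for the energies, and you get it once: what follows is electronic energy at B3LYP-D3(BJ)/def2-SVP in the gas phase wherever nothing else is named, with each barrier counted from the separated molecules. At the geometry's own level you have a barrier of 13.2 kcal/mol in electronic energy above the separated molecules at B3LYP-D3(BJ)/def2-SVP in the gas phase. On the far side of the saddle point lies a reaction energy of -51.6 kcal/mol in electronic energy between the separate, relaxed molecules of the two sides at B3LYP-D3(BJ)/def2-SVP in the gas phase.

Now the question of this session: which numbers do you read for the same structures at other levels? Nothing is optimised again; the structures you have just met are kept as they are.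

Take one pair that shares a name. For one member of the pair the result is a barrier of 18.0 kcal/mol in electronic energy above the separated molecules at ωB97X-D/6-311+G(d,p)//B3LYP-D3(BJ)/def2-SVP in the gas phase. As for the shift, set against B3LYP-D3(BJ)/def2-SVP, ωB97X-D/6-311+G(d,p)//B3LYP-D3(BJ)/def2-SVP raises the barrier, counted from the separated molecules, by 4.8 kcal/mol, both in electronic energy in the gas phase. The product side comes with a reaction energy of -54.9 kcal/mol in electronic energy between the separate, relaxed molecules of the two sides at ωB97X-D/6-311+G(d,p)//B3LYP-D3(BJ)/def2-SVP in the gas phase.

What does the other member of the pair say? You find a barrier of 20.5 kcal/mol in electronic energy above the separated molecules at ωB97X-D/def2-TZVP//B3LYP-D3(BJ)/def2-SVP in the gas phase. Here, set against B3LYP-D3(BJ)/def2-SVP, ωB97X-D/def2-TZVP//B3LYP-D3(BJ)/def2-SVP raises the barrier, counted from the separated molecules, by 7.4 kcal/mol, both in electronic energy in the gas phase. Beside it stands a reaction energy of -51.3 kcal/mol in electronic energy between the separate, relaxed molecules of the two sides at ωB97X-D/def2-TZVP//B3LYP-D3(BJ)/def2-SVP in the gas phase.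

One level remains. It yields a barrier of 17.2 kcal/mol in electronic energy above the separated molecules at ωB97M-V/def2-TZVP//B3LYP-D3(BJ)/def2-SVP in the gas phase and a reaction energy of -54.4 kcal/mol in electronic energy between the separate, relaxed molecules of the two sides at ωB97M-V/def2-TZVP//B3LYP-D3(BJ)/def2-SVP in the gas phase. And its shift? Set against B3LYP-D3(BJ)/def2-SVP, ωB97M-V/def2-TZVP//B3LYP-D3(BJ)/def2-SVP raises the barrier, counted from the separated molecules, by 4.1 kcal/mol, both in electronic energy in the gas phase.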